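`N#CC[C@@H:9]1[CH:7]=[CH:8][S:2]1>>N#CC/[CH:9]=[CH:7]/[CH:8]=[S:2]`

`Brc1ccc([C@@H:9]2[CH:7]=[CH:8][S:2]2)cc1>>Brc1ccc(/[CH:9]=[CH:7]/[CH:8]=[S:2])cc1`

The two reactions shown share their class: either one, taken from left to right as drawn, is a four-electron ring opening of a 2H-thiete.

The single change between the two structures is the group on C9: a cyanomethyl group in the cyanomethyl member, a 4-bromophenyl group in the 4-bromophenyl member. Each left-hand side is a four-membered ring of one sulfur atom and three carbon atoms. The ring runs S2, C8, C7, C9, with a double bond between C8 and C7. Each right-hand side is an open chain of these four atoms in the same sequence, with S2 at one end and the varied group on C9 at the other. In both reactions the S2-C9 bond breaks. S2-C8 rises to a double bond, C7-C9 rises to a double bond, and C8-C7 drops to a single bond. On the left-hand side the varied group stands on C9, an atom of the bond that breaks. On the right-hand side it stands on C9 again, an atom of the new C7-C9 double bond, three bonds from S2. In the cyanomethyl member a methylene carbon links C9 to the cyano group. In the 4-bromophenyl member a carbon of the benzene ring is bonded directly to C9, and the bromine stands para to that carbon.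

Neither the kind of energy nor the medium changes: each number is an electronic reaction energy in the gas phase; the same structures, those optimised at B3LYP-D3(BJ)/def2-SVP, are used at both levels; a reaction energy is, for both members, the difference between the reactant and the product, each at its lowest located minimum, left-hand side subtracted from right-hand side; a difference of 1.0 kcal/mol or less is too close to call; above that, the lower reaction energy is the more negative or less positive one.

The cyanomethyl member's reaction energy at B3LYP/def2-SVP amounts to -9.9 kcal/mol, the 4-bromophenyl member's to -16.3 kcal/mol, so that the 4-bromophenyl member lies 6.4 kcal/mol lower.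

Taken at B3LYP-D3(BJ)/def2-SVP, the reaction energy is -8.7 kcal/mol in the cyanomethyl member's case and -14.5 kcal/mol in the 4-bromophenyl member's: a difference of 5.8 kcal/mol, and the 4-bromophenyl member lies lower.

The difference, the 4-bromophenyl member's reaction energy less the cyanomethyl member's, is itself a reaction energy: that of a formal exchange, the 4-bromophenyl member's reaction run forwards and the cyanomethyl member's run backwards.

As the level changes, the cyanomethyl member's reaction energy shifts by +1.2 kcal/mol, the 4-bromophenyl member's by +1.8 kcal/mol: the difference goes from -6.4 kcal/mol to -5.8 kcal/mol, a change of 0.6 kcal/mol.

The count for this class covers 54 pairs built from 45 reactions: one reaction energy shifts by 1.0 kcal/mol and a pair's difference by 0.5 kcal/mol (median sizes); in eight pairs out of ten the difference changes by 0.7 kcal/mol at most; a lower member is named at B3LYP/def2-SVP in 37 pairs; at B3LYP-D3(BJ)/def2-SVP that member stays lower in 36, gives way in none, and the call is too close in 1; that count includes this pair.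

Given a further pair from this class, estimate the difference at B3LYP-D3(BJ)/def2-SVP by the one at B3LYP/def2-SVP; eight times out of ten the two lie within 0.7 kcal/mol; the lower member stays the lower in 36 of 37 pairs that can be ranked; one reaction energy alone shifts by 1.0 kcal/mol in the median, at least double the 0.5 kcal/mol of a difference; the counts compare one setting with the other and give no verdict on either level.

This pair's own difference changes by 0.6 kcal/mol between the two settings, within the rule's 0.7 kcal/mol; the ranking is the same both times: the 4-bromophenyl member lies lower at B3LYP/def2-SVP and at B3LYP-D3(BJ)/def2-SVP.

How often such an estimate holds was counted on some computed cases of the class; for further cases it may hold less often.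

B3LYP-D3(BJ)/def2-SVP puts the reaction energies too low: on the same geometries ωB97M-V/def2-TZVP gives -2.8 kcal/mol for the cyanomethyl member and -6.7 kcal/mol for the 4-bromophenyl member.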